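Trace the step `C/[CH:2]=[N+:4](/C)[O-:1].c1cc(C[C:9]#[CH:6])co1>>C[C@H:2]1[N:4](C)[O:1][CH:6]=[C:9]1Cc1ccoc1` from its reactant end to its product end, naming the bonds that change, the place of the transition state and the height of the barrier.

Answer: at the reactant end stand the two partners, `C/[CH:2]=[N+:4](/C)[O-:1]` and `c1cc(C[C:9]#[CH:6])co1`. C2 carries a methyl group and one hydrogen and is doubly bonded to N4. N4 carries a methyl group of its own and a formal positive charge, and it is singly bonded to O1, which carries a formal negative charge. In the other partner, C6 is the terminal carbon: it holds one hydrogen and is triply bonded to C9. C9 carries a methylene group, and this methylene group links it to a furan ring, which the drawn step leaves as it is.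

The step drawn here, read from left to right, is a 1,3-dipolar cycloaddition of a nitrone to an alkyne.

Two bonds form, C2-C9 and O1-C6. They close a five-membered ring of C2, C9, C6, O1 and N4 in the drawn product. C2-N4 drops to a single bond, and C9-C6 is drawn double in the product. In that drawing C2 is bonded to its methyl group, one hydrogen, N4 and C9, while C6 is bonded to O1, C9 and one hydrogen. N4 and O1 carry no formal charge there.

The rest of the answer comes from the calculation. Here the level is B3LYP-D3(BJ)/def2-SVP in the gas phase, energies are told in electronic energy and a barrier is measured from the complex of the two partners, save where something else is named. Bond orders are Wiberg bond orders in the IAO basis and charges are IAO charges.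

The pairs of atoms to watch are C2 with C9 and O1 with C6. 25% into the stretch of the path in which the bonds change, the electronic energy at B3LYP-D3(BJ)/def2-SVP in the gas phase stands at 15.9 kcal/mol above the complex of the two partners; C2-C9 is 2.38 Å long (bond order 0.17), O1-C6 is 2.24 Å long (0.19).

Where does the transition state lie? The transition state comes at 40% of the stretch of the path in which the bonds change. In terms of the bonds, the two forming bonds have made 32% of their change in bond order at the transition state, on average: by that measure (under 40% early, over 60% late) it is early; where it lies on the way, in per cent of the stretch, is another measure.

How high does the path stand there? The calculation gives a barrier of 18.3 kcal/mol in electronic energy above the complex of the two partners at B3LYP-D3(BJ)/def2-SVP in the gas phase; beside it stands a barrier of 21.9 kcal/mol in electronic energy above the complex of the two partners at ωB97M-V/def2-TZVP//B3LYP-D3(BJ)/def2-SVP in the gas phase. The path has a single stage.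

Now come C2-C9 and O1-C6 once again, the two bonds of the ring of C2, C9, C6, O1 and N4. 100% into the stretch of the path in which the bonds change, the electronic energy at B3LYP-D3(BJ)/def2-SVP in the gas phase stands at 31.1 kcal/mol below the complex of the two partners; C2-C9 is 1.56 Å long (bond order 0.95), O1-C6 is 1.45 Å long (0.99). The path goes on beyond the point at 100% of that stretch: the energy there is still 8.9 kcal/mol above the minimum at the product end of the path. The step has a -40.0 kcal/mol reaction energy in electronic energy between the minima at the two ends of the path at B3LYP-D3(BJ)/def2-SVP in the gas phase.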